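Let us read the board before we say anything about energies: `CC(C)(C)O[C:5]1=[CH:8][C:7](=O)[C@@H:4]1C#N>>CC(C)(C)O/[C:5]([CH:8]=[C:7]=O)=[CH:4]\C#N`. The molecule on the left holds a four-membered ring. The tert-butoxy group is attached through its oxygen to C5, and C5 carries a double bond to C8. C8 bears one hydrogen and is joined to the carbonyl carbon C7. C4 links C7 and C5, and it carries the cyano group and one hydrogen. On the right the ring has gone, and C7 stands between its oxygen and C8 with a double bond to each. Going from left to right, C7-C4 breaks, C7-C8 rises to a double bond, C5-C4 rises to a double bond, and C8-C5 drops to a single bond.

The step drawn here, read from left to right, is an electrocyclic ring opening of a cyclobutenone to a vinylketene.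

How high is the saddle point between these two minima? And when one of us quotes the barrier of this step, which number is meant? Does the value change as we go from the bare electronic energy to zero-point energy, enthalpy and free energy?

Before we write a number, we fix the convention: barriers are counted from the minimum at the reactant end of the path; unless something else is named they are given in electronic energy, in the gas phase, at ωB97M-V/def2-TZVP//B3LYP-D3(BJ)/def2-SVP. We start from the bare quantity, and the calculation finds a barrier in electronic energy above the minimum at the reactant end of the path at ωB97M-V/def2-TZVP//B3LYP-D3(BJ)/def2-SVP in the gas phase that comes to 20.6 kcal/mol.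

Zero-point energy is the next kind on the board. With it included, we have a barrier in electronic energy with zero-point energy above the minimum at the reactant end of the path at ωB97M-V/def2-TZVP//B3LYP-D3(BJ)/def2-SVP in the gas phase that comes to 19.2 kcal/mol. In the form of a shift, going from electronic energy to electronic energy with zero-point energy at B3LYP-D3(BJ)/def2-SVP in the gas phase lowers the barrier, counted from the minimum at the reactant end of the path, by 1.5 kcal/mol.

Next the saddle point stands at a barrier in enthalpy above the minimum at the reactant end of the path at ωB97M-V/def2-TZVP//B3LYP-D3(BJ)/def2-SVP in the gas phase that comes to 19.2 kcal/mol. As a shift, going from electronic energy to enthalpy at B3LYP-D3(BJ)/def2-SVP in the gas phase lowers the barrier, counted from the minimum at the reactant end of the path, by 1.4 kcal/mol.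

Now we turn to free energy, beginning with the harmonic treatment. This treatment gives a barrier in free energy (harmonic, 1 atm) above the minimum at the reactant end of the path at ωB97M-V/def2-TZVP//B3LYP-D3(BJ)/def2-SVP in the gas phase that comes to 19.1 kcal/mol. In the form of a shift, going from electronic energy to free energy (harmonic, 1 atm) at B3LYP-D3(BJ)/def2-SVP in the gas phase lowers the barrier, counted from the minimum at the reactant end of the path, by 1.5 kcal/mol.

The treatment of low modes after Grimme gives each vibration an entropy between that of a harmonic oscillator and that of a free rotor, closer to the rotor the softer the vibration, and it leaves zero-point energy and enthalpy harmonic. With that treatment the calculation arrives at a barrier in free energy (low modes after Grimme, 1 atm) above the minimum at the reactant end of the path at ωB97M-V/def2-TZVP//B3LYP-D3(BJ)/def2-SVP in the gas phase that comes to 19.1 kcal/mol.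

The standard state is the last item on our list. Changing it within the low-mode treatment brings us to a barrier in free energy (low modes after Grimme, 1 M) above the minimum at the reactant end of the path at ωB97M-V/def2-TZVP//B3LYP-D3(BJ)/def2-SVP in the gas phase that comes to 19.1 kcal/mol. The same change within the harmonic treatment brings us to a barrier in free energy (harmonic, 1 M) above the minimum at the reactant end of the path at ωB97M-V/def2-TZVP//B3LYP-D3(BJ)/def2-SVP in the gas phase that comes to 19.1 kcal/mol.

Where does the step lead? The path ends with a reaction energy in electronic energy between the minima at the two ends of the path at ωB97M-V/def2-TZVP//B3LYP-D3(BJ)/def2-SVP in the gas phase that comes to 2.0 kcal/mol. The calculation also has a reaction energy in electronic energy between the minima at the two ends of the path at B3LYP-D3(BJ)/def2-SVP in the gas phase that comes to -1.0 kcal/mol.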